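`C/[N:5]=[N+:2](\C)[N-:7]c1cccc(Cl)c1.C[C:8]#[CH:6]`

Which bonds among N5, N7, C6 and C8 have to be made, and which broken, in `C/[N:5]=[N+:2](\C)[N-:7]c1cccc(Cl)c1.C[C:8]#[CH:6]>>C[N:5]1[N:2](C)[N:7](c2cccc(Cl)c2)[C:8](C)=[CH:6]1`? As drawn, from left to right, this step is a 1,3-dipolar cycloaddition of an azimine to an alkyne. You have two bonds to make, N5-C6 and N7-C8. And what gets broken? Nothing is drawn as broken outright; what you find is a change of drawn order in two places. N5-N2 is drawn double in the azimine and drops to a single bond in the product. C6-C8 is drawn triple in the alkyne and double in the product.

What are the two molecules you start from? Take the azimine: it is an open chain of three nitrogens, with N2 bonded to both N5 and N7. N2 carries the formal positive charge and N7 the formal negative charge, while the product as drawn carries no formal charge on any nitrogen. Each of N5 and N2 bears a methyl group. N7 bears an aryl group, a phenyl ring with a chlorine meta to the carbon bonded to N7. The alkyne is propyne: C6 is its terminal carbon, bearing a hydrogen, and C8 is its internal carbon, bearing a methyl group. The product is a ring of five atoms, N5, N2, N7, C8 and C6 in that order.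

Barriers are heights above the separated molecules; every barrier here is an electronic energy at B3LYP-D3(BJ)/def2-SVP; nothing was optimised in a solvent model: the gas-phase geometries are kept, and the energy in such a model is computed on them as they are. The barrier of this step is 11.5 kcal/mol in the gas phase, 15.8 kcal/mol in a conductor-like polarizable continuum model of acetonitrile, and the shift is +4.3 kcal/mol. With 406 steps of this class counted, the shift of the barrier has +3.6 kcal/mol as its median and +1.4 kcal/mol to +5.9 kcal/mol as the span of eight in ten; this step belongs to those counted and lies within that span. With a further step of the class in view, add 3.6 kcal/mol to its barrier in the gas phase to estimate the one in the conductor-like model of acetonitrile, in most cases within 2.3 kcal/mol, the span's greatest distance from the median; such a margin leaves the continuum model's own error aside; more than half of the median shift is margin here (2.3 kcal/mol of 3.6 kcal/mol): the direction carries to a further step, the size much less so. On the present step 11.5 kcal/mol plus 3.6 kcal/mol comes out at 15.1 kcal/mol, beside 15.8 kcal/mol computed in the conductor-like model of acetonitrile, and that leaves 0.7 kcal/mol, inside the margin; without the 3.6 kcal/mol of the rule the gap is 4.3 kcal/mol.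

How often such an estimate holds was counted on some computed cases of the class; for further cases it may hold less often.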